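Which bonds have to change in `C[CH2:1][OH:7].Clc1ccc(C[CH:4]=[O:3])cc1>>C[CH:1]=[O:7].Clc1ccc(C[CH2:4][OH:3])cc1`?

The bonds to be made are H1-C4 and H7-O3, and the bonds to be broken are H1-C1 and O7-H7. As drawn, from left to right, this step is an uncatalysed transfer of two hydrogens from an alcohol to a carbonyl group. On the left stands ethanol: C1 carries a methyl group, the oxygen O7 and two hydrogens, H1 among them, and O7 carries H7. The other molecule is an aldehyde: C4 carries one hydrogen, a double bond to O3 and a methylene group, and that methylene group stands on a benzene ring with a chlorine para to it. H1 passes from C1 to C4, and H7 passes from O7 to O3. C1-O7 rises to a double bond, and C4-O3 drops to a single bond. On the right, C1 carries the methyl group, one hydrogen and the doubly bonded O7, and this product is acetaldehyde. The other product is an alcohol: C4 carries two hydrogens, the former H1 among them, the methylene group and the hydroxyl oxygen O3, which now bears the former H7.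

Every structure stays as optimised in the gas phase; a solvent model changes the energy alone; every barrier is taken from the separated molecules; barriers are told in electronic energy, at B3LYP-D3(BJ)/def2-SVP. For this step a barrier of 20.1 kcal/mol in a conductor-like polarizable continuum model of acetonitrile stands beside one of 19.3 kcal/mol in the SMD (solvation model based on density) continuum model of acetonitrile; that makes a shift of -0.8 kcal/mol. Among the steps counted for the class, 249 in all, this change of model moves the barrier by -0.8 kcal/mol in the median; -1.0 kcal/mol to -0.5 kcal/mol covers eight of ten steps; this step, itself counted, lies within that span. With a further step of the class in view, take 0.8 kcal/mol off its barrier in the conductor-like model of acetonitrile to estimate the one in the SMD model of acetonitrile; that estimate has a margin of 0.3 kcal/mol, the farthest that the span runs from its median; the margin speaks of the shift alone and leaves open whether either model is right. For the step at hand, 20.1 kcal/mol less 0.8 kcal/mol gives 19.3 kcal/mol, the very value computed in the SMD model of acetonitrile, to the tenth; the barrier in the conductor-like model of acetonitrile, left as it is, lies 0.8 kcal/mol from the value computed in the SMD model of acetonitrile. On the same geometries the more reliable ωB97M-V/def2-TZVP puts this step's gas-phase barrier 8.4 kcal/mol higher than B3LYP-D3(BJ)/def2-SVP does.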